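On the reactant side of `c1ccc(Oc2cc[c:5]([N+:8]#[C-:9])cc2)cc1>>c1ccc(Oc2cc[c:5]([C:9]#[N:8])cc2)cc1`, C5 is a ring carbon of a benzene ring, and the atom on it is N8, the nitrogen of an isocyano group whose terminal atom is C9. The two ring neighbours of C5 are plain ring carbons, each with one hydrogen atom, so no substituent stands next to the reacting centre. A phenoxy group stands at the ring position para to C5, attached through its ether oxygen. The molecule holds two benzene rings of six carbons each, and the oxygen is the single link between them. As drawn, N8 carries a formal positive charge and C9 a formal negative charge, and a triple bond joins the two; the molecule as a whole is neutral. On the product side the same ring carbon C5 carries C9, and N8 is now the terminal atom; the cyano group has no formal charges. The triple bond between the two atoms stands in both drawings. Reading the two sides atom by atom, N8 goes from two neighbours to one, C9 from one neighbour to two, and C5 keeps three neighbours throughout: two ring carbons plus one atom of the two-atom group. One molecule goes in and one comes out, with the same atoms on both sides, so this is an isomerisation: no hydrogen changes place, the phenoxy group and the ether oxygen keep their bonds, and neither ring opens. What has to happen is that C5 exchanges one end of the group for the other: C5-C9 forms and C5-N8 breaks. Both changes can be named from the drawings; their cost is a question for the calculation.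

No structure was relaxed in a solvent: each number there rests on single points at the gas-phase geometries and is set against the gas phase; energies are electronic, at B3LYP-D3(BJ)/def2-SVP, the barrier counted from the minimum at the reactant end of the path; 0.5 kcal/mol or less counts as about the same. For this rearrangement, the calculation finds a barrier of 41.6 kcal/mol in the gas phase. The conductor-like model raises the barrier by 0.2 kcal/mol in acetonitrile and raises it by 0.2 kcal/mol in toluene: both count as about the same as in the gas phase. SMD lowers the barrier by 0.5 kcal/mol in acetonitrile and lowers it by 0.3 kcal/mol in toluene: both count as about the same as in the gas phase. For acetonitrile SMD leaves the barrier 0.7 kcal/mol below the conductor-like model's, the larger of the two gaps between the models. Charges are IAO charges. The labelled atoms are C5, the ring carbon para to the ether oxygen, and N8 and C9, the nitrogen and the carbon of the isocyano group as drawn, and at them C5-C9 forms and C5-N8 breaks. Signs aside, the labelled atoms bear about as much charge at the transition state as at the reactant end of the path. Of every 100 steps computed alike whose labelled atoms bear about as much charge, signs aside, at the transition state, acetonitrile in the conductor-like model lowers the barrier in 54, leaves it about the same in 33 and raises it in 13: this step is one of the 33 with about the same barrier; in SMD acetonitrile leaves this step's barrier about the same.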